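Start with the molecule at the reactant end of the path, `COC/[CH:2]=[CH:7]/[CH2:9][SiH2:5]C`. Read it along the chain with me. A methoxy group is attached to a methylene carbon, and that carbon is bonded to C2. You see that C2 carries one hydrogen and is double-bonded to C7, which carries one hydrogen as well. C7 is bonded to C9, a methylene carbon, and C9 is bonded to Si5. Si5 holds two hydrogens and a methyl group.

Now set the product beside it, `COC[C@H:2]([CH:7]=[CH2:9])[SiH2:5]C`. Here Si5 is bonded to C2, which also bears one hydrogen, C7 and the methoxymethyl group. C7 and C9 now make a vinyl group, with C9 as its methylene end. The step drawn here, read from left to right, is a 1,3-silyl shift of an allylsilane.

Compare the two drawings and you can name the changes. Si5-C2 forms. Si5-C9 breaks. C9-C7 rises to a double bond, and C7-C2 drops to a single bond. The methyl group on Si5 and the methoxymethyl group on C2 stay as they are in both drawings. Note the chain from C2 through C7 to C9: it has three carbons, and Si5 moves from one end of it to the other. Your eye belongs on Si5, and on its two distances, to C2 and to C9.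

Before we walk the path, two conventions. Barriers are counted from the minimum at the reactant end of the path; unless something else is named they are given in electronic energy, in the gas phase, at B3LYP-D3(BJ)/def2-SVP. By bond order is meant the Wiberg bond order in the IAO basis, by charge the IAO charge. The path has a single stage.

How far is Si5 from C2 and from C9 on the climb? At 23% of the stretch of the path in which the bonds change the electronic energy at B3LYP-D3(BJ)/def2-SVP in the gas phase is 38.8 kcal/mol above the minimum at the reactant end of the path, with Si5-C2 at 2.58 Å (bond order 0.07), Si5-C9 at 2.06 Å (0.66).

Where does the transition state lie? The transition state lies at 52% of the stretch of the path in which the bonds change. And how high is it? The calculation finds a barrier of 52.0 kcal/mol in electronic energy above the minimum at the reactant end of the path at B3LYP-D3(BJ)/def2-SVP in the gas phase. Beside it stands a barrier of 49.8 kcal/mol in electronic energy above the minimum at the reactant end of the path at ωB97M-V/def2-TZVP//B3LYP-D3(BJ)/def2-SVP in the gas phase.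

How far have the bond changes come at that saddle point? Judged by how far the bond changes have come at the transition state, 50% on average (under 40% early, over 60% late), the transition state is central; the per cent of the stretch says where it lies on the way, which is another measure.

What do Si5-C2 and Si5-C9 look like on the other side of the saddle point? At 76% of the stretch of the path in which the bonds change the electronic energy at B3LYP-D3(BJ)/def2-SVP in the gas phase is 41.5 kcal/mol above the minimum at the reactant end of the path, with Si5-C2 at 2.11 Å (bond order 0.59), Si5-C9 at 2.61 Å (0.07). At 76% of that stretch the path is not yet at its end: the energy there lies 37.8 kcal/mol above the minimum at the product end of the path. For the whole step you get a reaction energy in electronic energy between the minima at the two ends of the path at B3LYP-D3(BJ)/def2-SVP in the gas phase that comes to 3.7 kcal/mol.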